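The bonds to be made and broken can all be read from this drawing: `COC(=O)[CH:7]=[N+:2]=[N-:4].C[C:8](C1CC1)=[S:6]>>COC(=O)[C@H:7]1[N:2]=[N:4][C@@:8](C)(C2CC2)[S:6]1`. The step drawn here, read from left to right, is a 1,3-dipolar cycloaddition of a diazo compound to a thiocarbonyl group. Two bonds have to be made: C7-S6, which joins the diazo carbon to the sulfur, and N4-C8, which joins the end nitrogen to the thiocarbonyl carbon. Nothing has to break outright and no atom leaves, since the two molecules add to each other. C7-N2 drops to a single bond, and S6-C8 drops to a single bond.

The left-hand molecule has a chain of three atoms at its working end. C7 carries one hydrogen and the ester group, a carbonyl carbon with a methoxy group on it, and is double-bonded to N2. N2 is drawn with a formal plus charge and a second double bond, this one to N4. N4, the end of the chain, is drawn with a formal minus charge and has no other neighbour.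

The right-hand molecule is a thioketone. C8 carries a methyl group and a cyclopropyl group, a three-membered carbon ring attached through one of its corners, and is double-bonded to S6, which has no other neighbour.

New in the product is a five-membered ring of C7, N2, N4, C8 and S6, with both formal charges gone. C7 now bears its hydrogen and ester group beside N2 and S6, while C8 bears its methyl and cyclopropyl groups beside S6 and N4. Both carbons are drawn with a defined configuration.

Geometries from B3LYP-D3(BJ)/def2-SVP; on them electronic energies in the gas phase, barriers from the separated molecules. At B3LYP-D3(BJ)/def2-SVP this step's barrier is 6.9 kcal/mol, at ωB97M-V/def2-TZVP 11.5 kcal/mol: a move by +4.6 kcal/mol. Its class, 34 steps computed alike, has a median of +4.2 kcal/mol for that change, with eight of ten from +3.2 kcal/mol to +4.8 kcal/mol: this step lies inside that span. The barrier at B3LYP-D3(BJ)/def2-SVP with the class's median added came within 1.0 kcal/mol of the barrier at ωB97M-V/def2-TZVP in eight of ten or more of these steps: allow for as much on a next step of the class. For this step too the sum came within the allowance: 11.1 kcal/mol, 0.4 kcal/mol from its barrier at ωB97M-V/def2-TZVP; without the median added the miss is 4.6 kcal/mol; this step is one of the 34 steps counted.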